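Two hydroxyl groups, a dimethylamino group and an ethyl group sit on one carbon of one partner, and the other partner is formaldehyde, with just two hydrogens on its carbonyl carbon: `[O:1]=[CH2:9].CN(C)[C:6](O)([OH:8])[CH2:7]C>>CN(C)[C:6](O)=[O:8].C[CH2:7][CH2:9][OH:1]`. What changes in this step is this: a carbon-carbon bond forms, a hydrogen-oxygen bond forms, a carbon-carbon bond breaks, a hydrogen-oxygen bond breaks, a carbon-oxygen single bond becomes a double bond and a carbon-oxygen double bond becomes a single bond; the class of this step holds steps that start from two molecules, taken from a public data set and computed anew, that share one pattern of such changes with it. In the steps of one class the same bonds change and the same ones share an atom; the members have at most 10 non-hydrogen atoms.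

In formaldehyde the carbonyl carbon is C9 and its oxygen is O1. In the other molecule the carbon with the four groups is C6, and it carries no hydrogen. One of its two hydroxyl groups is the pair O8 and H8. The ethyl group is tied to C6 through the methylene carbon C7, which bears two hydrogens and the methyl end of the chain. Neither molecule has a ring as drawn.

C9-C7 forms between the formaldehyde carbon and that methylene carbon, and C7-C6 breaks, so the ethyl group leaves C6 and ends up on C9. H8 passes from O8 to O1: H8-O8 breaks and O1-H8 forms. C6-O8 rises to a double bond and C9-O1 drops to a single bond. At the saddle point the six reacting atoms, C7, C6, O8, H8, O1 and C9, form a ring. The products are dimethylcarbamic acid, where C6 now bears O8 as a carbonyl oxygen beside the other hydroxyl group and the dimethylamino group, and a straight-chain alcohol of three carbons, where C9 now bears C7, two hydrogens and the hydroxyl group of O1 and the former H8.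

On geometries from B3LYP-D3(BJ)/def2-SVP throughout: electronic energies in the gas phase, with barriers from the separated molecules. 42.1 kcal/mol at B3LYP-D3(BJ)/def2-SVP, 55.2 kcal/mol at ωB97M-V/def2-TZVP: this step's barrier moves by +13.1 kcal/mol between the two. Of its class 119 steps are computed alike: for them that move has a median of +9.9 kcal/mol, and eight of ten lie between +7.4 kcal/mol and +12.7 kcal/mol: this step lies over the upper end of that span. A next step of this class computed alike: its barrier at B3LYP-D3(BJ)/def2-SVP plus the class's median, give or take 2.8 kcal/mol, is what to expect at ωB97M-V/def2-TZVP: it held in eight of ten or more of these steps. If nothing is added, this step's barrier at B3LYP-D3(BJ)/def2-SVP is 13.1 kcal/mol off the one at ωB97M-V/def2-TZVP; the class's median added gives a sum of 52.0 kcal/mol, 3.2 kcal/mol away: outside the allowance. This step is itself among the 119 steps counted.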